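`C=C[C:6]#[N+:8][O-:9].O=C1C=CC(=O)N1C[CH:3]=[CH2:5]`

One position varies in this series: the group on C6, the carbon end of the three-atom unit C6, N8, O9. Five groups are tried there: vinyl in `C=CC#[N+][O-]`, methyl in `CC#[N+][O-]`, bromo in `[O-][N+]#CBr`, chloro in `[O-][N+]#CCl` and hydrogen in `C#[N+][O-]`. The partner is `C=CCN1C(=O)C=CC1=O` throughout.

What has to be known before anything is compared? First, what the members share. Each member runs one kind of step, drawn here for the vinyl case: `C=C[C:6]#[N+:8][O-:9].O=C1C=CC(=O)N1C[CH:3]=[CH2:5]>>C=C[C:6]1=[N:8][O:9][CH2:5][C@H:3]1CN1C(=O)C=CC1=O`. Two bonds form, C6-C3 and O9-C5. The reacting atoms form a ring of five atoms at the transition state. C3-C5, the terminal double bond of the side chain on the ring nitrogen, drops to a single bond, and C6-N8 ends as a double bond in the drawn product. The other double bond of the partner, inside its ring, stays as drawn.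

Second, what differs. The varied group is bonded directly to C6, and C6 is itself one end of a new bond. Vinyl and methyl attach through carbon, and of these two only vinyl places a double bond next to C6. Bromo and chloro attach through a halogen atom. The hydrogen member stands apart, with a lone hydrogen on C6.

How high is each barrier, then? A convention has to be fixed for that: unless something else is named, an energy here is an electronic energy at ωB97M-V/def2-TZVP on geometries from B3LYP-D3(BJ)/def2-SVP in the gas phase, and a barrier is counted from the separated molecules. For the two groups attached through carbon, the calculation finds that the barrier in electronic energy above the separated molecules at ωB97M-V/def2-TZVP//B3LYP-D3(BJ)/def2-SVP in the gas phase for the vinyl member, 12.6 kcal/mol, and that for the methyl member, 13.3 kcal/mol, are about the same. With a halogen on C6, the barrier in electronic energy above the separated molecules at ωB97M-V/def2-TZVP//B3LYP-D3(BJ)/def2-SVP in the gas phase for the chloro member, 8.2 kcal/mol, is lower than that for the bromo member, 9.5 kcal/mol. With hydrogen on C6, the computed value is a barrier for the hydrogen member of 14.3 kcal/mol in electronic energy above the separated molecules at ωB97M-V/def2-TZVP//B3LYP-D3(BJ)/def2-SVP in the gas phase. The series covers a range of 6.1 kcal/mol between the lowest and the highest value of the barrier in electronic energy above the separated molecules at ωB97M-V/def2-TZVP//B3LYP-D3(BJ)/def2-SVP in the gas phase in the series.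

Which other quantity changes from member to member? The charge on the atom carrying the group is the obvious place to look, and its meaning needs stating: the bond orders are of Wiberg's kind, in the IAO basis and the charges are IAO charges, at B3LYP-D3(BJ)/def2-SVP. For that atom, in rising order of the charge on C6 at the transition state: the hydrogen member, -0.15 e; the bromo member, -0.12 e; the chloro member, -0.06 e; the methyl member, 0.04 e, and the vinyl member, 0.04 e, about the same. Does this charge go along with the barrier here? Among the five members, in four of the eight pairs that differ in both, the lower barrier in electronic energy above the separated molecules at ωB97M-V/def2-TZVP//B3LYP-D3(BJ)/def2-SVP in the gas phase goes with the more negative charge on C6 at the transition state, in the other four with the more positive: the two do not go one way together.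

How far have the two new bonds come at the saddle point? Across the series, the transition state is early in all five members. In the vinyl case, C6-C3 stands at 31% of its change in bond order at the transition state of the vinyl member, and O9-C5 stands at 26% of its change in bond order. With chloro on C6, C6-C3 stands at 26% of its change in bond order at the transition state of the chloro member, and O9-C5 stands at 22% of its change in bond order.

One quantity is still open: the energy of the whole step, from the two molecules to the closed ring. Start with a reaction energy of -51.8 kcal/mol in electronic energy between the separate, relaxed molecules of the two sides at ωB97M-V/def2-TZVP//B3LYP-D3(BJ)/def2-SVP in the gas phase for the vinyl member. Beside it stands a reaction energy of -50.9 kcal/mol in electronic energy between the separate, relaxed molecules of the two sides at ωB97M-V/def2-TZVP//B3LYP-D3(BJ)/def2-SVP in the gas phase for the methyl member. The halogen cases give a reaction energy of -58.8 kcal/mol in electronic energy between the separate, relaxed molecules of the two sides at ωB97M-V/def2-TZVP//B3LYP-D3(BJ)/def2-SVP in the gas phase for the bromo member. Next comes a reaction energy of -61.7 kcal/mol in electronic energy between the separate, relaxed molecules of the two sides at ωB97M-V/def2-TZVP//B3LYP-D3(BJ)/def2-SVP in the gas phase for the chloro member. That leaves a reaction energy of -50.4 kcal/mol in electronic energy between the separate, relaxed molecules of the two sides at ωB97M-V/def2-TZVP//B3LYP-D3(BJ)/def2-SVP in the gas phase for the hydrogen member. Does the reaction energy go along with the barrier here?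

Among the five members, in every pair that differs in both, the lower barrier in electronic energy above the separated molecules at ωB97M-V/def2-TZVP//B3LYP-D3(BJ)/def2-SVP in the gas phase goes with the lower reaction energy between the separate, relaxed molecules of the two sides.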